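At the reactant end of the path stands `C[C@@H:8]1[CH:6]=[CH:2][CH2:9][S@@:4](=O)[O:7]1`, a ring of six atoms: C8, which carries the methyl group, then C6, C2, the methylene carbon C9, S4, which also carries a doubly bonded oxygen, and O7. The ring double bond lies between C2 and C6, and O7 links C8 to S4. The step as drawn is `C[C@@H:8]1[CH:6]=[CH:2][CH2:9][S@@:4](=O)[O:7]1>>C/[CH:8]=[CH:6]/[CH:2]=[CH2:9].O=[S:4]=[O:7]`. The step drawn here, read from left to right, is a retro-hetero-Diels-Alder loss of sulfur dioxide from a sultine to a diene.

Two bonds of the ring break, C9-S4 and C8-O7. The drawing asks for further changes: C9-C2 rises to a double bond, C6-C8 rises to a double bond and O7-S4 rises to a double bond, while C2-C6 drops to a single bond. The four carbons C8, C6, C2 and C9 stay bonded as a chain and make up the diene `[CH2:9]=[CH:2]/[CH:6]=[CH:8]/C`, with the methyl group still on C8. S4 keeps its two oxygens and leaves as sulfur dioxide, `O=S=O`. The drawing fixes the two ends of the step; the path between them is the matter of the calculation.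

To follow that path, a measure of bonding and a scale of energy are needed: by bond order is meant the Wiberg bond order in the IAO basis, and energies are given in electronic energy at B3LYP-D3(BJ)/def2-SVP in the gas phase, unless something else is named, and a barrier is counted from the minimum at the reactant end of the path. The two bonds to watch are C9-S4 and C8-O7, and at 26% of the stretch of the path in which the bonds change the electronic energy at B3LYP-D3(BJ)/def2-SVP in the gas phase is 12.3 kcal/mol above the minimum at the reactant end of the path, with C9-S4 at 2.14 Å (bond order 0.63), C8-O7 at 1.68 Å (0.71).

Where does the transition state lie? The transition state lies at 46% of the stretch of the path in which the bonds change. The reacting atoms at this transition state form a ring of six atoms, and the calculation classes it as exo. How high does that saddle point stand? The climb amounts to a barrier of 18.7 kcal/mol in electronic energy above the minimum at the reactant end of the path at B3LYP-D3(BJ)/def2-SVP in the gas phase. Beside it stands a barrier of 24.5 kcal/mol in electronic energy above the minimum at the reactant end of the path at ωB97M-V/def2-TZVP//B3LYP-D3(BJ)/def2-SVP in the gas phase.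

How far have the two breaking bonds come at the transition state? The two breaking bonds have made 57% of their change in bond order at the transition state, on average: by that measure (under 40% early, over 60% late) it is central; where it lies on the way, in per cent of the stretch, is another measure. Do C8-O7 and C9-S4 change together or one after the other? Along the path C8-O7 and C9-S4 change together. The path runs in one stage.

Beyond the saddle point, C9-S4 and C8-O7 remain the bonds to read, and at 98% of the stretch of the path in which the bonds change the electronic energy at B3LYP-D3(BJ)/def2-SVP in the gas phase is 10.8 kcal/mol above the minimum at the reactant end of the path, with C9-S4 at 2.76 Å (bond order 0.11), C8-O7 at 2.56 Å (0.05). The step as a whole comes with a 9.0 kcal/mol reaction energy in electronic energy between the minima at the two ends of the path at B3LYP-D3(BJ)/def2-SVP in the gas phase.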